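`COC(=O)[C:5]1=[CH:6]CCCC1=O.FC(F)(F)[C:7](=[O:4])[O:9][OH:10]>>COC(=O)[C@:5]12C(=O)CCC[C@H:6]1[O:10]2.FC(F)(F)[C:7]([OH:4])=[O:9]`

`C[C:5]1=[CH:6]CCCC1=O.FC(F)(F)[C:7](=[O:4])[O:9][OH:10]>>C[C@@:5]12C(=O)CCC[C@@H:6]1[O:10]2.FC(F)(F)[C:7]([OH:4])=[O:9]`

Each of the two reactions drawn here, read from left to right, is an epoxidation of an alkene by a peracid (the Prilezhaev reaction).

The oxidant is the same in the methoxycarbonyl member and the methyl member: trifluoroperacetic acid. Its carbonyl carbon C7 bears a trifluoromethyl group, the carbonyl oxygen O4 and the peroxide oxygen O9; O9 is bonded to O10, and O10 carries H10. The alkene partner in each reaction is a six-membered ring ketone. Its ring double bond joins C5 and C6. C5 is also bonded to the ketone carbon, and C6 carries one hydrogen and connects through three methylene groups back to the ketone carbon. Three bonds form: C5-O10, C6-O10 and H10-O4. Two bonds break: O10-H10 and O10-O9. C5-C6 drops to a single bond, O9-C7 rises to a double bond, and C7-O4 drops to a single bond. The one group that is changed stands directly on C5, an atom that gains a bond. In the methoxycarbonyl member it is an ester group attached through its carbonyl carbon; in the methyl member it is a methyl group. The first product of each reaction is an epoxide: O10 bridges C5 and C6 in a three-membered ring fused to the six-membered ring, and the ketone and the group on C5 remain in place. The second product is trifluoroacetic acid, with the former H10 on O4 and with O9 as its carbonyl oxygen.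

The zero of both barriers is the separated molecules; no lower barrier is named where the two lie within 1.0 kcal/mol; the geometries come from B3LYP-D3(BJ)/def2-SVP for both kinds of energy, the harmonic frequencies from the same level; every barrier below is computed at B3LYP-D3(BJ)/def2-SVP in the gas phase; zero-point-corrected means that the zero-point energy of the harmonic vibrations is added to the electronic energy.

In electronic energy, the methoxycarbonyl member has a barrier of 8.6 kcal/mol and the methyl member one of 6.4 kcal/mol: the two lie 2.2 kcal/mol apart, and the methyl member has the lower barrier.

The barriers in the zero-point-corrected energy are 8.0 kcal/mol for the methoxycarbonyl member and 6.2 kcal/mol for the methyl member: the methyl member has the lower barrier, by 1.8 kcal/mol.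

Going from electronic energy to the zero-point-corrected energy, the barrier of the methoxycarbonyl member moves by -0.6 kcal/mol, that of the methyl member by -0.2 kcal/mol: the gap (the methyl member's barrier less the methoxycarbonyl member's) goes from -2.2 kcal/mol to -1.8 kcal/mol and so moves by 0.4 kcal/mol.

Taking the counted pairs of the class together, 551 pairs of 404 reactions, a gap moves by 0.1 kcal/mol in the median where a barrier moves by 0.2 kcal/mol (sizes alone), and by 0.3 kcal/mol or less in eight pairs of ten; 390 of the pairs have a gap that is called in electronic energy: in the zero-point-corrected energy the order is kept in 380 of these, turned round in none and too close to call in 10; this pair is one of those counted.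

As for a further pair of this class, the gap in the zero-point-corrected energy is estimated as the gap in electronic energy, plus or minus 0.3 kcal/mol in eight cases of ten; a barrier by itself moves by 0.2 kcal/mol in the median, at least twice as far as a gap (0.1 kcal/mol); these numbers leave aside how near the harmonic treatment comes to the truth.

Here the gap moves by 0.4 kcal/mol, which is beyond the allowance of 0.3 kcal/mol; the pair's order holds: the methyl member has the lower barrier in electronic energy and in the zero-point-corrected energy.

How often such an estimate holds was counted on some computed cases of the class; for further cases it may hold less often.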